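Question: for the step `C[C:2](C[CH2:5][C:9](O)(O)[OH:1])=[O:6]>>O[C:9](O)=[O:1].C[C:2]1([OH:6])C[CH2:5]1`, how high is the barrier, how long are C5-C2 and O1-H1 at the saddle point, and where between the two sides does the saddle point stand?

On seeing the structures, the forecaster thought of a fragmentation joined to a ring closure. It pictured C9 leaving as part of the carbonic acid product while H1 would be handed from O1 to the ketone oxygen O6. It reasoned that C5 would then attack the carbonyl carbon C2 to close the small ring of the alcohol product. The forecaster judged the cyclic array of reacting atoms to be badly pinched, since it saw only one methylene group between C5 and C2. The forecaster argued that cutting an unactivated carbon-carbon bond should give C5 the character of a carbanion. It thought the geometry for attack on C2 would be poor as well. From both reasons the forecaster expected a high barrier. The forecaster reasoned that protonating O6 should make C2 a better electrophile, and that deprotonating O1 should push electron density toward C9 and help to expel C5. It therefore expected H1 to sit largely on O6 at the saddle point, with O1-H1 stretched. For C5-C2 the forecaster expected a distance considerably shortened against the reactant but not that of a bond. The forecaster thought the step would cost energy overall and that the hydrogen would be mostly transferred, so it expected a late transition state.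

What the drawn structures themselves say is brief. The reactant `C[C:2](=[O:6])C[CH2:5][C:9](O)(O)[OH:1]` gives two products, `[O:1]=[C:9](O)O` and `C[C:2]1([OH:6])C[CH2:5]1`. C5-C2 forms and O6-H1 forms, while C9-C5 breaks and O1-H1 breaks. C9-O1 rises to a double bond, and C2-O6 drops to a single bond. At the transition state the reacting atoms form a ring of six atoms.

The RGD1 data set reports no path followed from this saddle point at a DFT level; it assigned the saddle point to this reaction with a trained classifier. The saddle point and the energies are the set's: electronic energies at B3LYP-D3/TZVP in the gas phase, each side as the set optimised it, each molecule on its own. Ours, at B3LYP-D3(BJ)/def2-SVP on the set's geometries, are the bond orders (Wiberg, IAO basis) and the IAO charges.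

The geometry comes before the energies. For the new carbon-carbon bond the optimised saddle point has C5-C2 at 2.20 Å at the transition state. The forecast of 2.00 Å for C5-C2 is 0.20 Å shorter than the calculated value. Its partner among the carbon-carbon bonds appears as C9-C5 at 2.25 Å. The hydrogen is the next item: the saddle point shows O6-H1 at 1.02 Å and O1-H1 at 1.61 Å. On the oxygen that gives the hydrogen up: the forecast of 1.50 Å for O1-H1 is 0.11 Å shorter than the calculated value and counts as a hit.

The bond orders describe the same picture in another measure. For the two forming bonds, the bond order of O6-H1 at the transition state, 0.68, is larger than that of C5-C2, 0.34. For the two breaking bonds, the bond order of O1-H1 at the transition state, 0.17, is smaller than that of C9-C5, 0.30. The two carbon-oxygen bonds that change only in order are found with a bond order of 1.48 for C9-O1 at the transition state and a bond order of 1.31 for C2-O6.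

How far has each bond come? For the hydrogen, O6-H1 stands at 75% of its change in bond order, and O1-H1 stands at 78% of its change in bond order. On the carbon skeleton, C9-C5 stands at 68% of its change in bond order, and C5-C2 stands at 34% of its change in bond order. At the transition state, O1-H1 and O6-H1 are about equally far along. C9-C5 is further along than C5-C2 at the transition state. As an overall figure, the four forming and breaking bonds have made 64% of their change in bond order on average at the transition state. Where the saddle point stands between the two sides: the blind forecast that the transition state would be late holds: this is a late transition state.

The energies remain. Between reactant and products the calculation gives a reaction energy that comes to 34.4 kcal/mol. The back reaction has a 30.3 kcal/mol reverse barrier above the separate products. In the forward direction the computed result is a barrier above the reactant that comes to 64.7 kcal/mol. As for this last quantity, the blind forecast of 70.0 kcal/mol for the barrier lies 5.3 kcal/mol over the calculated value.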